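Question: for the ring expansion `C[C@@:4]1([C:5]#[CH:8])C[NH:1]1>>C[C:4]1=[C:5]=[CH:8][NH:1]C1`, how high is the barrier, how long are the two changing bonds at the saddle point, and where on the path does the saddle point lie?

The forecaster could see the two drawn structures, the list of bonds that change, the method and the medium; it could see no energy, no length and no bond order. The reactant `[CH:8]#[C:5][C@:4]1(C)C[NH:1]1` is a three-membered ring of nitrogen and two carbons, and its carbon C4 bears a methyl group and an ethynyl group. The product `C[C:4]1=[C:5]=[CH:8][NH:1]C1` is a five-membered ring that holds two cumulated double bonds. To get from one to the other, C4-N1 breaks and N1-C8 forms. C5-C8 drops to a double bond, and C4-C5 rises to a double bond. The reacting atoms N1, C4, C5 and C8 form a ring of four atoms at the transition state.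

The forecaster reasoned that the nitrogen migrates along the carbon chain in one shift. It reasoned that opening the small ring would help, and that C4 should carry the developing open-shell or cationic character well. Against this, the forecaster argued that the cumulated double bonds of the product would be bent away from a straight line inside the new ring. The forecaster pictured a rigid, straight alkyne between nitrogen and its target, so that the old bond would have to become very long before the new contact could come within bonding range. Poor overlap and a costly product should then make the barrier large, in the forecaster's view. The forecaster concluded that the saddle point would look like the product and so would be late.

Now the answer, geometry first. The optimised saddle point has a single imaginary frequency of 400i cm-1. In it the breaking bond shows a C4-N1 distance of 2.00 Å at the transition state, against a C4-N1 distance of 1.48 Å at the reactant end of the path. The blind forecast of 2.30 Å for C4-N1 at the transition state came out 0.30 Å too long. The new contact stands at an N1-C8 distance of 2.19 Å, and it ends as an N1-C8 distance of 1.34 Å at the product end of the path. On this second length, the blind forecast of 2.00 Å for N1-C8 at the transition state came out 0.19 Å too short.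

The next question is how far each bond has come. A word on terms: by bond order is meant the Wiberg bond order in the IAO basis, by charge the IAO charge, at B3LYP-D3(BJ)/def2-SVP. The calculation finds a bond order of 0.33 for C4-N1 at the transition state and a bond order of 0.31 for N1-C8. Expressed as progress, C4-N1 has made 76% of its change in bond order, while N1-C8 has made 19% of its change in bond order. For the pair, the two forming and breaking bonds have made 47% of their change in bond order on average. As to the place of the saddle point, the blind forecast that the transition state would be late does not hold: the saddle point is central.

The energies remain. The convention: unless something else is named, an energy here is an electronic energy at M06-2X/def2-TZVP on geometries from B3LYP-D3(BJ)/def2-SVP in the gas phase, and a barrier is counted from the minimum at the reactant end of the path. The two ends of the path are separated by a 10.0 kcal/mol reaction energy in electronic energy between the minima at the two ends of the path at M06-2X/def2-TZVP//B3LYP-D3(BJ)/def2-SVP in the gas phase. The climb to the saddle point is a barrier in electronic energy above the minimum at the reactant end of the path at M06-2X/def2-TZVP//B3LYP-D3(BJ)/def2-SVP in the gas phase that comes to 80.7 kcal/mol. The blind forecast of 43.0 kcal/mol for the barrier in electronic energy above the minimum at the reactant end of the path at M06-2X/def2-TZVP//B3LYP-D3(BJ)/def2-SVP in the gas phase came out 37.7 kcal/mol too low.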